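`N/[N:9]=[CH:8]/[CH3:4].[H]/[N:3]=[N:6]\[H]`

What would a reader make of these two molecules with nothing but the drawings to go on? The forecaster thought of an ene-type transfer at once. In the forecaster's view the amino group next to N9 should make that nitrogen a good attacking end (probably a mistake, since a hydrazone's amino group donates mainly to the carbon of the double bond, here C8). The forecaster reasoned that the new nitrogen-nitrogen contact would therefore be fairly advanced at the saddle point but still stretched. The forecaster judged the hydrogen on the methyl carbon to be only weakly activated, so its transfer was expected to be the costly part. It reasoned that the hydrogen would stand about midway between its old and its new partner, and that the new bond to nitrogen would still be stretched. On the barrier, the forecaster argued from the same view of N9 that the attacking nitrogen should bring the climb down somewhat, while the product's limited stability was expected to keep it up. The forecaster concluded that the transition state would be evenly balanced between the two ends of the path, that is, central.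

Before any number, what do the drawings fix? Here partner A is `[CH3:4]/[CH:8]=[N:9]/N`, which bears H4, C4, C8 and N9, and partner B is `[H]/[N:3]=[N:6]\[H]`, which bears N3 and N6. The labelled step is `N/[N:9]=[CH:8]/[CH3:4].[H]/[N:3]=[N:6]\[H]>>N[N:9]([NH:6][NH2:3])[CH:8]=[CH2:4]`. Two bonds form, N3-H4 and N9-N6. One breaks, C4-H4. In the drawn product C8-C4 rises to a double bond, while N9-C8 drops to a single bond, and N6-N3 drops to a single bond too. The reacting atoms close a ring of six atoms at the saddle point.

The question that has to be settled next is where the hydrogen stands. At the start the optimised structure has C4-H4 at 1.10 Å at the reactant end of the path. At the saddle point it shows C4-H4 at 1.64 Å at the transition state and N3-H4 at 1.14 Å. On the new bond to hydrogen, the forecast of 1.35 Å for N3-H4 is 0.21 Å longer than the calculated value. And how close have the two nitrogen atoms come? The same geometry has N9-N6 at 2.32 Å, against N9-N6 at 1.47 Å at the product end of the path. The blind forecast of 1.95 Å for N9-N6 at the transition state is 0.37 Å shorter than the calculated value.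

Lengths alone do not say how much bonding there is, and a second measure is needed; by bond order is meant the Wiberg bond order in the IAO basis, by charge the IAO charge, at B3LYP-D3(BJ)/def2-SVP. For the hydrogen's old bond, C4-H4 has made 75% of its change in bond order at the transition state, and for its new one, N3-H4 has made 71% of its change in bond order. For the bond between the nitrogen atoms, N9-N6 has made 26% of its change in bond order. Across the set, on average the three forming and breaking bonds stand at 57% of their change in bond order. As to the place of the saddle point on the path, the blind forecast that the transition state would be central holds: the transition state is central.

What does it cost each molecule to reach this geometry? An energy needs its conventions stated: the level is ωB97M-V/def2-TZVP//B3LYP-D3(BJ)/def2-SVP in the gas phase and the energies are given in electronic energy, unless something else is named; a barrier is counted from the complex of the two partners. Splitting the climb from the free molecules, the analysis finds that the 50.8 kcal/mol of electronic energy to distort partner A, the 3.9 kcal/mol of electronic energy to distort partner B and the electronic interaction energy of -30.2 kcal/mol between them add up to the barrier of 24.5 kcal/mol in electronic energy above the separated molecules at B3LYP-D3(BJ)/def2-SVP in the gas phase.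

Then how high is the climb from the complex, and how does it depend on the method? The answer is that on the geometries optimised at B3LYP-D3(BJ)/def2-SVP, the saddle point's and those of the minima on both sides, the barrier in electronic energy above the complex of the two partners in the gas phase comes to 34.7 kcal/mol at B3LYP-D3(BJ)/def2-SVP, 43.0 kcal/mol at M06-2X/def2-TZVP and 44.4 kcal/mol at ωB97M-V/def2-TZVP. The depth of the complex is no sharp number here: in a double-zeta basis close partners borrow each other's basis functions, and that lowers both the complex and the transition state by a few kcal/mol against the separated molecules. Is the far side of the path a gain or a cost? The calculation gives a reaction energy in electronic energy between the minima at the two ends of the path at ωB97M-V/def2-TZVP//B3LYP-D3(BJ)/def2-SVP in the gas phase that comes to 11.5 kcal/mol. The reference height of the step is a barrier of 44.4 kcal/mol in electronic energy above the complex of the two partners at ωB97M-V/def2-TZVP//B3LYP-D3(BJ)/def2-SVP in the gas phase. Concerning that height, the blind forecast of 28.0 kcal/mol for the barrier in electronic energy above the complex of the two partners at ωB97M-V/def2-TZVP//B3LYP-D3(BJ)/def2-SVP in the gas phase lies 16.4 kcal/mol under the calculated value.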